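`Fc1cc(F)cc([C:9]2=[CH:6][C@@H:3]3O[C@H:7]2[CH:8]=[CH:1]3)c1`

A: Both reactions take apart the same bridged skeleton. An oxygen bridges C3 and C7. One two-carbon link, C1 and C8, carries a double bond, and the other link, C6 and C9, carries a second double bond. In both reactions C3-C6 and C7-C9 break, and furan leaves, with the oxygen, C3, C1, C8 and C7 in its ring. The remaining two carbons, C6 and C9, leave as an alkyne that keeps the group.

B: And what differs between them?

A: One group, the one on C9: 3,5-difluorophenyl in `Fc1cc(F)cc([C:9]2=[CH:6][C@@H:3]3O[C@H:7]2[CH:8]=[CH:1]3)c1>>Fc1cc(F)cc([C:9]#[CH:6])c1.o1[cH:3][cH:1][cH:8][cH:7]1`, and nitro in `O=[N+]([O-])[C:9]1=[CH:6][C@H:3]2O[C@@H:7]1[CH:8]=[CH:1]2>>O=[N+]([O-])[C:9]#[CH:6].o1[cH:3][cH:1][cH:8][cH:7]1`. The group sits on a reacting atom, as C9 is one end of C7-C9, a bond that breaks.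

B: What does that exchange do to the barrier? And which of the two breaking bonds answers to it, and how?

A: Start with the energies. Unless something else is named, an energy here is an electronic energy at ωB97M-V/def2-TZVP on geometries from B3LYP-D3(BJ)/def2-SVP in the gas phase, and a barrier is counted from the reactant at its lowest located minimum. In the calculation, from the 3,5-difluorophenyl member to the nitro member the barrier in electronic energy above the reactant at its lowest located minimum at ωB97M-V/def2-TZVP//B3LYP-D3(BJ)/def2-SVP in the gas phase goes up by 5.4 kcal/mol, from 41.5 kcal/mol to 46.9 kcal/mol.

B: The group stands on C9. The bond to ask about next is C7-C9. How long is it at each transition state?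

A: In the optimised structures, C7-C9 at the transition state of the 3,5-difluorophenyl member, 2.39 Å, is longer than that bond at the transition state of the nitro member, 2.22 Å. Bond orders are Wiberg bond orders in the IAO basis, at B3LYP-D3(BJ)/def2-SVP. On that count, the share of its change in bond order that C7-C9 has made at the transition state of the 3,5-difluorophenyl member, 71%, and that at the transition state of the nitro member, 68%, are about the same.

B: The other breaking bond is C3-C6, and C6 is the neighbour of C9. What happens there?

A: The computed distances give this contrast: C3-C6 at the transition state of the nitro member, 2.13 Å, is longer than that bond at the transition state of the 3,5-difluorophenyl member, 1.93 Å. Counted by bond order, the share of its change in bond order that C3-C6 has made at the transition state of the 3,5-difluorophenyl member, 47%, is smaller than that at the transition state of the nitro member, 59%.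

B: Now take each member alone. In the 3,5-difluorophenyl member, which bond has come further? And how do the two distances stand in each member?

A: At the transition state of the 3,5-difluorophenyl member, C7-C9 is further along than C3-C6, and C7-C9 at the transition state of the 3,5-difluorophenyl member, 2.39 Å, is longer than C3-C6, 1.93 Å. For the other member, C3-C6 at the transition state of the nitro member, 2.13 Å, is shorter than C7-C9, 2.22 Å.

B: Where does each saddle point lie along its path, and where does each step end?

A: The transition state of the 3,5-difluorophenyl member is central, and the transition state of the nitro member is late. At the end of the step, the reaction energy in electronic energy between the separate, relaxed molecules of the two sides at ωB97M-V/def2-TZVP//B3LYP-D3(BJ)/def2-SVP in the gas phase for the nitro member, 31.7 kcal/mol, is higher than that for the 3,5-difluorophenyl member, 14.9 kcal/mol.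

B: Does the C7-C9 distance at the transition state go along with the barrier in this pair?

A: In this pair the lower barrier in electronic energy above the reactant at its lowest located minimum at ωB97M-V/def2-TZVP//B3LYP-D3(BJ)/def2-SVP in the gas phase goes with the longer C7-C9 distance at the transition state.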